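An amino group sits on a reacting carbon in both starting molecules, as drawn in `C=[C:7](C)[NH2:5].N[CH:1]=[CH2:8]>>C=[C:7](C)[CH2:8][CH:1](N)[NH2:5]`. A carbon-carbon bond forms, a carbon-nitrogen bond forms, a carbon-nitrogen bond breaks and a carbon-carbon double bond becomes a single bond: this pattern the step shares with the other members of its class, steps that start from two molecules, all from a public data set, all recomputed alike. In the steps of one class the same bonds change and the same ones share an atom; the members have at most 10 non-hydrogen atoms. The first molecule, `C=[C:7](C)[NH2:5]`, is propene with its amino group, N5, on the central carbon, C7. Besides that nitrogen, C7 carries a methyl group and a double bond to an unlabelled methylene end, and it bears no hydrogen. The second molecule, `[CH2:8]=[CH:1]N`, is ethene with one amino group: C1 bears that group and one hydrogen, and it is double-bonded to C8, a methylene end with two hydrogens. Neither molecule has a ring, a charge or any atom beyond carbon, nitrogen and hydrogen. The amino group of N5 changes carbons: C7-N5 breaks and N5-C1 forms. C7-C8 forms as well, and C1-C8 drops to a single bond. At the saddle point the reacting atoms form a ring of four atoms: C7, N5, C1 and C8. Both new bonds run between the two molecules, and the one product, `C=[C:7](C)[CH2:8][CH:1](N)[NH2:5]`, is an open chain. In it C8 is a methylene group between C7 and C1, C1 bears two amino groups and one hydrogen, and C7 bears C8 where N5 stood. Electronic energies in the gas phase, barriers from the separated molecules; both levels on geometries from B3LYP-D3(BJ)/def2-SVP. This step's barrier reads 64.7 kcal/mol at B3LYP/def2-SVP and 58.7 kcal/mol at B3LYP-D3(BJ)/def2-SVP, a move by -6.0 kcal/mol. The class's own record, 217 steps computed alike: a median move of -7.1 kcal/mol, eight of ten from -9.3 kcal/mol to -5.9 kcal/mol: this step lies inside that span. For a next step computed alike expect the barrier at B3LYP-D3(BJ)/def2-SVP within 2.2 kcal/mol of its barrier at B3LYP/def2-SVP plus the class's median: the sum lay that near in eight of ten or more of the steps counted. If nothing is added, this step's barrier at B3LYP/def2-SVP is 6.0 kcal/mol off the one at B3LYP-D3(BJ)/def2-SVP; adding the median gives 57.6 kcal/mol and leaves 1.1 kcal/mol: within the allowance. This step belongs to the 217 steps counted.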